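Notes to self on one swapped group. The methyl member as drawn: `C[C:6]#[N+:9][N-:3]c1ccccc1.C[CH:8]=[CH2:1]>>C[C:6]1=[N:9][N:3](c2ccccc2)[CH2:1][C@H:8]1C`. In `C[C:6]#[N+:9][N-:3]c1ccccc1` C6 carries a methyl group and N3 carries a phenyl ring, with N9 between them. The alkene `[CH2:1]=[CH:8]C` has its double bond between C8 and C1: C8 carries a methyl group and C1 is a bare methylene end. The trifluoroacetyl member keeps `CC#[N+][N-]c1ccccc1` and puts a trifluoroacetyl group on C8 in place of that methyl group, giving `C=CC(=O)C(F)(F)F`. Its reaction as drawn: `C[C:6]#[N+:9][N-:3]c1ccccc1.O=C(C(F)(F)F)[CH:8]=[CH2:1]>>C[C:6]1=[N:9][N:3](c2ccccc2)[CH2:1][C@@H:8]1C(=O)C(F)(F)F`. In both members C6-C8 forms and N3-C1 forms. The drawn product is a five-membered ring. The varied group therefore sits directly on an atom that gains a bond.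

From the structures alone, what should the swap do? The forecaster judged propene a plain alkene with a weakly donating methyl group. The forecaster reasoned that the ketone of the other partner would sharply lower the empty orbital of the alkene. That should make C1 strongly electrophilic, and N3 should attack it as the nucleophilic end. The forecaster assumed that the conjugation would stay intact in the s-trans arrangement. The forecaster expected the trifluoroacetyl member to have the lower barrier, with electronic activation outweighing anything else. The forecaster guessed a size for the gap as well.

For the energies from here on, unless something else is named, barriers are counted from the separated molecules and given in electronic energy, in the gas phase, at ωB97M-V/def2-TZVP//B3LYP-D3(BJ)/def2-SVP. The blind forecast that the trifluoroacetyl member would have the lower barrier holds: the barrier in electronic energy above the separated molecules at ωB97M-V/def2-TZVP//B3LYP-D3(BJ)/def2-SVP in the gas phase for the trifluoroacetyl member, -3.5 kcal/mol, is lower than that for the methyl member, 6.8 kcal/mol. On the size of the gap, the blind forecast of 6.0 kcal/mol for the gap by which the trifluoroacetyl member would lie below the other, both barriers taken in electronic energy above the separated molecules at ωB97M-V/def2-TZVP//B3LYP-D3(BJ)/def2-SVP in the gas phase, came out 4.3 kcal/mol too small. In the calculation, the barrier in electronic energy above the separated molecules at ωB97M-V/def2-TZVP//B3LYP-D3(BJ)/def2-SVP in the gas phase of the trifluoroacetyl member lies 10.3 kcal/mol below that of the methyl member.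

Now the two transition states. By bond order is meant the Wiberg bond order in the IAO basis, at B3LYP-D3(BJ)/def2-SVP. The transition state is early in both members.

The varied group stands on C8. The next bond to ask about is C6-C8. C6-C8 at the transition state of the trifluoroacetyl member, 2.44 Å, is longer than that bond at the transition state of the methyl member, 2.30 Å. As for bond order, the share of its change in bond order that C6-C8 has made at the transition state of the methyl member, 24%, is larger than that at the transition state of the trifluoroacetyl member, 16%.

Then the other end of the alkene, where N3 meets C1. N3-C1 at the transition state of the trifluoroacetyl member, 2.20 Å, is shorter than that bond at the transition state of the methyl member, 2.46 Å. Here too, the share of its change in bond order that N3-C1 has made at the transition state of the trifluoroacetyl member, 26%, is larger than that at the transition state of the methyl member, 20%.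

At the product end of the step, the reaction energy in electronic energy between the separate, relaxed molecules of the two sides at ωB97M-V/def2-TZVP//B3LYP-D3(BJ)/def2-SVP in the gas phase for the trifluoroacetyl member, -65.8 kcal/mol, is higher than that for the methyl member, -68.3 kcal/mol. Back to the barriers once more: the barrier in electronic energy above the separated molecules at B3LYP-D3(BJ)/def2-SVP in the gas phase for the methyl member, 3.4 kcal/mol, is higher than that for the trifluoroacetyl member, -7.8 kcal/mol.

Does the N3-C1 distance at the transition state go along with the barrier here?

In this pair the lower barrier in electronic energy above the separated molecules at ωB97M-V/def2-TZVP//B3LYP-D3(BJ)/def2-SVP in the gas phase goes with the shorter N3-C1 distance at the transition state.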